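Notes to self on the methane loss from `[CH3:7][CH2:3][O:5][C@@H](C)C=O`. The reacting atoms form a ring of three: C3, C7 and H3. With labels the reactant is `C[C@@H](C=O)[O:5][CH2:3][CH3:7]`. C3 is the ether carbon of the ethyl group; it is bonded to O5, to the methyl carbon C7 and to the hydrogen H3. The rest of the molecule, the stereocentre with its methyl group and the aldehyde group, hangs on the other side of O5 and is drawn the same on both sides of the arrow.

What has to happen, read straight off the drawing: C7-H3 forms, C3-H3 breaks, C7-C3 breaks. That sends the methyl group off with H3 as methane, `C`. What stays is `C[C@@H](C=O)[O+:5]=[CH-:3]`, where C3 keeps a single hydrogen and carries a formal negative charge, next to a formal positive charge on O5. The C3-O5 bond is drawn single in the reactant and double in the product, so C3-O5 rises to a double bond.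

Questions I want answered as I walk the path. How high is the barrier? Where on the path does the transition state lie? Where does each of the three ring bonds reach the midpoint of its change? Is there any stop on the way, or does the path go through in one go?

Conventions before any numbers: unless something else is named, an energy here is an electronic energy at B3LYP-D3(BJ)/def2-SVP in the gas phase, and a barrier is counted from the minimum at the reactant end of the path. Also, the bond orders are of Wiberg's kind, in the IAO basis.

Start near the reactant end and look at the triangle: how long is the carbon-carbon edge, and how close is H3 to the methyl carbon? The calculation gives this much: 5% into the stretch of the path in which the bonds change, the electronic energy at B3LYP-D3(BJ)/def2-SVP in the gas phase stands at 58.7 kcal/mol above the minimum at the reactant end of the path; C7-H3 is 2.04 Å long (bond order 0.01), C3-H3 is 1.09 Å long (0.93), C7-C3 is 2.14 Å long (0.86).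

Next thing to locate is the top. According to the calculation, the transition state lies at 33% of the stretch of the path in which the bonds change. On the same matter, judged by how far the bond changes have come, the transition state is early.

Now the midpoints of the three bonds, each on its own. For the new bond to hydrogen, C7-H3 reaches half of its change at 38% of the stretch of the path in which the bonds change. For the old bond to hydrogen, C3-H3 reaches half of its change at 38% of that stretch. For the carbon-carbon edge, C7-C3 reaches half of its change at 36% of that stretch.

As for stops on the way, the path runs in one stage.

Then the height of the climb itself. The calculation gives a barrier of 84.3 kcal/mol in electronic energy above the minimum at the reactant end of the path at B3LYP-D3(BJ)/def2-SVP in the gas phase. A single-point energy on the same geometries gives a barrier of 87.5 kcal/mol in electronic energy above the minimum at the reactant end of the path at ωB97M-V/def2-TZVP//B3LYP-D3(BJ)/def2-SVP in the gas phase.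

Last, a look at the product side of the top. What to check there: how tightly the methyl carbon holds H3, and how wide the gaps from C3 to both leaving atoms have become. In the calculation, 74% into the stretch of the path in which the bonds change, the electronic energy at B3LYP-D3(BJ)/def2-SVP in the gas phase stands at 73.0 kcal/mol above the minimum at the reactant end of the path; C7-H3 is 1.11 Å long (bond order 0.84), C3-H3 is 1.74 Å long (0.13), C7-C3 is 2.58 Å long (0.13).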